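The bonds to be made and broken in `O=[N+]([O-])c1cccc([C@H:7]2[CH:8]=[CH:4][CH2:3][S@:2](=O)[O:6]2)c1>>O=[N+]([O-])c1cccc(/[CH:7]=[CH:8]/[CH:4]=[CH2:3])c1.O=[S:2]=[O:6]` are these: C3-S2 and C7-O6 break, and no two atoms that stand apart in the reactant become bonded.

As drawn, from left to right, this step is a retro-hetero-Diels-Alder loss of sulfur dioxide from a sultine to a diene.

The reactant is a ring of six atoms, running from S2 through O6, C7, C8, C4 and C3 back to S2. S2 carries an oxygen outside the ring through a double bond and is joined to O6 by a single bond. O6 links S2 to C7. C7 carries one hydrogen and a phenyl ring, and that phenyl ring has a nitro group meta to C7. Both C7 and S2 are stereocentres as drawn. C8 and C4 each carry one hydrogen and share the one double bond of the ring. C3 is a methylene group between C4 and S2.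

The product side has two separate molecules. One is an open chain of four carbons, C7, C8, C4 and C3, with the nitrophenyl ring on C7 and a methylene end at C3. The other is sulfur dioxide, in which S2 is doubly bonded to O6 and to the oxygen it carried outside the ring. In the chain, C3-C4 rises to a double bond, C8-C7 rises to a double bond with a trans arrangement, and C4-C8 drops to a single bond. O6-S2 rises to a double bond. Neither C7 nor S2 is a stereocentre on the product side.

The two levels differ in how the energy is computed, not in the structures: the geometries are those of B3LYP-D3(BJ)/def2-SVP; a reaction energy is the difference between the separate, relaxed molecules of the two sides; the energies are electronic, in the gas phase.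

From M06-2X/def2-TZVP to ωB97M-V/def2-TZVP this step's reaction energy goes from 7.0 kcal/mol to 6.1 kcal/mol, a shift of -0.9 kcal/mol.

Over 326 counted steps of this class, the median shift is -2.0 kcal/mol and eight of ten fall between -2.5 kcal/mol and -1.1 kcal/mol; this step, one of those counted, lies over that span.

On a further step of the class, the class's rule gives that step's reaction energy at ωB97M-V/def2-TZVP as the one at M06-2X/def2-TZVP less 2.0 kcal/mol, allowing 0.9 kcal/mol, as far as that span reaches from the median; that margin is on the change of level alone.

Worked on this step, 7.0 kcal/mol less 2.0 kcal/mol makes 5.0 kcal/mol, where ωB97M-V/def2-TZVP gives 6.1 kcal/mol; the difference, 1.1 kcal/mol, is outside the margin.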